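`C[Si](C)(C)C[N+:9](=[CH2:3])[CH-:6]/[CH:5]=[CH:2]/C`

What stays the same in both reactions is the reacting chain: a methylene end C3 on N9, then C6, C5 and C2, with a methyl group on C2. The (trimethylsilyl)methyl member is drawn as `C[Si](C)(C)C[N+:9](=[CH2:3])[CH-:6]/[CH:5]=[CH:2]/C>>C[Si](C)(C)C[N:9]1[CH2:3][C@@H:2](C)[CH:5]=[CH:6]1`, the 4-cyanophenyl member as `C/[CH:2]=[CH:5]/[CH-:6][N+:9](c1ccc(C#N)cc1)=[CH2:3]>>C[C@H:2]1[CH2:3][N:9](c2ccc(C#N)cc2)[CH:6]=[CH:5]1`. Both drawings say the same thing about the bonds: C3-C2 forms and closes a ring through N9, N9-C3 drops to a single bond, C5-C2 drops to a single bond, and C6-C5 rises to a double bond. What differs is the group on N9 alone, (trimethylsilyl)methyl in one member and 4-cyanophenyl in the other. N9 keeps its three neighbours as drawn, and one of them is C3, an end of the new bond.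

What has to be known? Does a group at that position touch the barrier at all, and by how much? Does anything at the transition state differ between the two members?

A barrier needs its terms fixed: here the level is ωB97M-V/def2-TZVP//B3LYP-D3(BJ)/def2-SVP in the gas phase, energies are told in electronic energy and a barrier is measured from the reactant at its lowest located minimum, save where something else is named. For this pair, in the calculation, going from the 4-cyanophenyl member to the (trimethylsilyl)methyl member raises the barrier in electronic energy above the reactant at its lowest located minimum at ωB97M-V/def2-TZVP//B3LYP-D3(BJ)/def2-SVP in the gas phase by 3.9 kcal/mol, from 7.2 kcal/mol to 11.1 kcal/mol. A sceptic asks for a second reading of the two barriers: the barrier in electronic energy above the reactant at its lowest located minimum at B3LYP-D3(BJ)/def2-SVP in the gas phase for the 4-cyanophenyl member, 8.4 kcal/mol, is lower than that for the (trimethylsilyl)methyl member, 12.1 kcal/mol.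

Next, the transition states themselves. What do they look like, member by member? Talk of how far bonds have come needs a measure: bond orders are Wiberg bond orders in the IAO basis, at B3LYP-D3(BJ)/def2-SVP. Placed on the path, the transition state is early in both members. The bond to ask about is C3-C2, the one new bond, with an end next to the atom that bears the changed group. How long is it at each saddle point? In the optimised structures, C3-C2 at the transition state of the 4-cyanophenyl member, 2.53 Å, is longer than that bond at the transition state of the (trimethylsilyl)methyl member, 2.43 Å.

Then the other end of the step, the ring products `C[C@H]1C=CN(C[Si](C)(C)C)C1` and `C[C@@H]1C=CN(c2ccc(C#N)cc2)C1`. How do they lie relative to their reactants? By the calculation, the reaction energy in electronic energy between the reactant and the product, each at its lowest located minimum at ωB97M-V/def2-TZVP//B3LYP-D3(BJ)/def2-SVP in the gas phase for the (trimethylsilyl)methyl member, -40.6 kcal/mol, is higher than that for the 4-cyanophenyl member, -51.9 kcal/mol.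

One question remains for this pair. Does the C3-C2 distance at the transition state go along with the barrier?

In this pair the lower barrier in electronic energy above the reactant at its lowest located minimum at ωB97M-V/def2-TZVP//B3LYP-D3(BJ)/def2-SVP in the gas phase goes with the longer C3-C2 distance at the transition state.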